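Student: Where on the path does the hydroxyl group let go of one carbon and take hold of the other in this rearrangement?

Let us start with what the drawing shows. The reactant is `NC(N)=C(N)C(=O)O`, with labels `N[C:4]([C:6](=[O:9])[OH:3])=[C:7](N)N`. C4 is the middle carbon. It bears one amino group, it is joined to the carboxyl carbon C6, and it is drawn with a double bond to C7. C7 carries two amino groups. C6 carries the carbonyl oxygen O9 and the hydroxyl oxygen O3. The product is `N[C:4](=[C:6]=[O:9])[C:7](N)(N)[OH:3]`. In it O3 stands on C7, next to the two amino groups, and C6 keeps only O9 and C4.

So the bookkeeping is short. C7-O3 forms. C6-O3 breaks. C4-C7 drops to a single bond, and C6-C4 rises to a double bond. The atoms C6, C4, C7 and O3 make up a ring of four atoms at the transition state.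

What would one say from the structures alone? A forecaster who saw no numbers reasoned that the amino groups and the carboxyl group stabilise the reactant, and it reasoned that this stabilisation would be lost on the way. The forecaster thought that the product would lie above the reactant in energy, so it expected a late transition state. The forecaster argued that the hydroxyl group would have to swing away from C6 to come within reach of C7, so it expected C6-O3 to change before C7-O3. It saw no sign of an intermediate and expected one stage. The forecaster held that a shift through a ring of four atoms would cost a great deal of energy, and it expected the stabilised reactant to add to that cost.

Now we walk the path, and two conventions come before the numbers. For the energies, the level is B3LYP-D3(BJ)/def2-SVP in the gas phase and the energies are given in electronic energy, unless something else is named; a barrier is counted from the minimum at the reactant end of the path. For the bonds, bond orders are Wiberg bond orders in the IAO basis.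

Look at the start of the stretch and ask where O3 stands between its two carbons: 2% into the stretch of the path in which the bonds change, the electronic energy at B3LYP-D3(BJ)/def2-SVP in the gas phase stands at 40.5 kcal/mol above the minimum at the reactant end of the path; C7-O3 is 2.41 Å long (bond order 0.03), C6-O3 is 1.42 Å long (0.91).

Next, keep your eye on the same two distances and go to the other end of the stretch: 100% into that stretch the energy stands at 51.6 kcal/mol; C7-O3 is 1.47 Å long (bond order 0.84), C6-O3 is 2.41 Å long (0.05).

Between these two points lies the top. For its height the calculation gives a barrier of 60.2 kcal/mol in electronic energy above the minimum at the reactant end of the path at B3LYP-D3(BJ)/def2-SVP in the gas phase. On the same geometries, the second level gives a barrier of 57.8 kcal/mol in electronic energy above the minimum at the reactant end of the path at ωB97M-V/def2-TZVP//B3LYP-D3(BJ)/def2-SVP in the gas phase. On the height, the blind forecast of 52.0 kcal/mol for the barrier in electronic energy above the minimum at the reactant end of the path at B3LYP-D3(BJ)/def2-SVP in the gas phase came out 8.2 kcal/mol too low.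

Where does the top sit along the stretch? In the calculation, the transition state comes at 57% of the stretch of the path in which the bonds change. On its position, the blind forecast that the transition state would be late does not hold: judged by how far the bond changes have come, the transition state is central.

How many stages does the change take? On that count, the forecast that the path would run in one stage holds: along the path the bonds change in one stage.

That leaves your own question, the sequence of the two bonds to O3. The calculation shows that C6-O3 reaches half of its change at 49% of the stretch of the path in which the bonds change, and that C7-O3 reaches half of its change at 55% of that stretch. On the sequence, the blind forecast that C6-O3 would change before C7-O3 along the path has the numbers leaning in its favour: they put C6-O3 ahead, though not by enough on every measure for a firm call.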